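A: A barrier in a paper always comes in some kind of energy. For this step, how far apart do two kinds lie, and what margin do I keep on a further step like it?

B: Begin with the drawing: `CCO[CH2:9][CH2:4][O:2]C>>C[O+:2]=[CH-:4].CCO[CH3:9]`. The reactant `CCO[CH2:9][CH2:4][O:2]C` is an open chain with two ether oxygens. The reacting carbons C9 and C4 are neighbouring methylene groups. C9 carries the ethoxy group, and C4 carries the methoxy group through O2, with H4 as one of its two hydrogens. Sorted by what happens to the bonds, this step stands with steps that start from one molecule, from two public data sets, recomputed at one level, in which likewise a carbon-hydrogen bond forms, a carbon-carbon bond breaks, a carbon-hydrogen bond breaks and a carbon-oxygen single bond becomes a double bond. The sorting looks at the changing bonds and at which of them share an atom, at nothing beyond in the molecule; the members hold up to 10 non-hydrogen atoms.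

One molecule gives two here, and C9-C4 breaks. C4-H4 breaks in the same step, and C9-H4 forms. At the saddle point C9, C4 and H4 form a ring of three atoms, with O2 outside it. C9 ends as the methyl carbon on the oxygen of ethyl methyl ether, `CCOC`, with the former H4 as its new third hydrogen. C4-O2 rises to a double bond in the other fragment, `[CH-:4]=[O+:2]C`, which is drawn with a formal positive charge on O2 and a formal negative charge on C4, and C4 there bears one hydrogen.

In this class one molecule passes through the saddle point; level, geometries and harmonic frequencies: B3LYP-D3(BJ)/def2-SVP; an ideal gas, 298.15 K, 1 atm; barriers count from the minimum at the reactant end of the path. To the electronic barrier are added the changes in zero-point energy and thermal enthalpy and the entropy term, which is minus the temperature times the change in entropy. This step's barrier: 80.3 kcal/mol in electronic energy, 75.3 kcal/mol in free energy; the correction is -5.0 kcal/mol. Taken alone the entropy term amounts to -0.6 kcal/mol; with one molecule, translation is kept and rotation nearly so, and what changes is vibration. 199 of this class's steps give a median correction of -4.2 kcal/mol; their middle four fifths span -6.1 kcal/mol to -3.2 kcal/mol; the step told here lies inside that range. An estimate for a further step of the class: its electronic barrier with 4.2 kcal/mol taken off, give or take 1.9 kcal/mol; at least four counted steps in five bear that out. Here: 76.1 kcal/mol with the median correction, 75.3 kcal/mol by the calculation: 0.8 kcal/mol apart, inside the margin.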